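On the reactant side stand two small molecules, carbon dioxide and an enamine that has a primary amino group on a vinyl carbon: `O=[C:5]=[O:2].C=[CH:9][NH2:1]>>C=[CH:9][O:2][C:5](=O)[NH2:1]`. Partner A is `O=[C:5]=[O:2]`, which bears O2 and C5, and partner B is `C=[CH:9][NH2:1]`, which bears N1 and C9. The product is a vinyl carbamate: C5-N1 forms, C9-O2 forms and N1-C9 breaks, through a ring of four reacting atoms. In the calculation, where the path begins, the two partners lie side by side in one complex.

The Wiberg bond orders (IAO basis, at B3LYP-D3(BJ)/def2-SVP) of the bonds that change, each at the reactant end of the path, at the transition state and at the product end: C5-N1 0.02, 0.82, 1.17; C9-O2 0.00, 0.52, 1.02; N1-C9 1.15, 0.57, 0.00; C5-O2 1.93, 1.29, 0.98.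

C5 is the carbon of carbon dioxide, N1 the amino nitrogen, and C9 the vinyl carbon that carries it; of the bonds that form or break, C5-N1, which forms, has come furthest at the transition state, 70% of its change in bond order, and N1-C9, which breaks, least, 50%. Both molecules have to change shape for the four atoms to meet, and to reach its shape at the transition state partner B needs 56.0 kcal/mol of electronic energy and partner A 45.7 kcal/mol at B3LYP-D3(BJ)/def2-SVP in the gas phase: the larger part of the distortion is partner B's. Set beside that cost, the calculation finds an electronic interaction energy of -35.7 kcal/mol between the two distorted partners at the transition state at B3LYP-D3(BJ)/def2-SVP in the gas phase.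

In e, and once more in the order reactant end of the path, transition state, product end, the labelled atoms bear these IAO charges, at B3LYP-D3(BJ)/def2-SVP: C5 0.68, 0.58, 0.58; O2 -0.35, -0.41, -0.31; C9 -0.02, 0.11, 0.05; N1 -0.49, -0.39, -0.51.

C9 is the vinyl carbon that exchanges its nitrogen neighbour for the oxygen O2, and N1 keeps both its hydrogens throughout; among the labelled atoms C9 and N1 have become more positive on the way to the transition state, by 0.13 e and 0.10 e, more than any other. N1 is drawn with three single bonds on either side of the arrow, bound to C9 in the enamine and to C5 in the carbamate, and at the transition state N1 is more positive than at the reactant end of the path, by 0.10 e, and than at the product end, by 0.12 e.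

Added up over the changing bonds that end at one atom, the Wiberg orders at the reactant end of the path, at the transition state and at the product end come to: N1 (C5-N1 and N1-C9): 1.17, 1.39, 1.17, highest at the transition state; C9 (C9-O2 and N1-C9): 1.15, 1.09, 1.02, at the transition state neither lowest nor highest by as much as 0.10. Of every 100 labelled nitrogen and oxygen atoms, in the steps computed for this set as this one was, that have two or more changing bonds and are more positive at the transition state than at either end of the path, the sum of these bonds' orders is highest at the transition state, by 0.10 or more against both ends, in 97, neither highest nor lowest by that much in 2, and lowest in 1; N1 is one of the 97 with the highest sum at the transition state.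

For this exchange of the amino group from the vinyl carbon to the carbon of carbon dioxide, the computed result is a 67.5 kcal/mol barrier in electronic energy above the separated molecules at ωB97M-V/def2-TZVP//B3LYP-D3(BJ)/def2-SVP in the gas phase.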